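`CC(C)(C)O[C@@:6](Oc1ccccc1)([N@@H+:5]1CC[C@H](N)[C@@H](O[C@H]2O[C@H](CN)[C@@H](O)[C@H](O)[C@H]2N)C[C@@H]1CN)[O-:2].[nH:7]1[c:10](=[O:9])cccc1`

The question is how high the barrier of this step stands and how long N5-H5 and H5-O9 are at the transition state. The forecaster saw only the structures of the drawn reaction, `CC(C)(C)O[C@@:6](Oc1ccccc1)([N@@H+:5]1CC[C@H](N)[C@@H](O[C@H]2O[C@H](CN)[C@@H](O)[C@H](O)[C@H]2N)C[C@@H]1CN)[O-:2].[nH:7]1[c:10](=[O:9])cccc1>>C(N)[C@@H]1[C@H]([C@H](O)[C@@H](N)[C@@H](O[C@H]2C[C@H](CN)[N:5](CC[C@@H]2N)[C@@:6](Oc2ccccc2)([OH:2])OC(C)(C)C)O1)O.c1[c:10]([n:7]ccc1)[OH:9]`, with the changing bonds marked, and it saw no computed number. On the left, C6 carries four groups: O2 with a formal negative charge, N5 with a formal positive charge and the atom H5, a tert-butoxy group and a phenoxy group. The pyridone bears H7 on N7, and O9 sits on C10. Two bonds form, O2-H7 and H5-O9, and two break, N5-H5 and N7-H7. On the right, O2 bears the former H7, O9 bears the former H5, and N5 carries no formal charge.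

The step is a proton relay by way of 2-pyridone which converts a zwitterionic tetrahedral adduct into the neutral form.

The forecaster reasoned that charges separated on atoms bonded to the same carbon should be strongly destabilizing. It expected that neutralizing them would release a great deal of energy. That release should come even though the pyridone would become its less favorable hydroxypyridine tautomer. The forecaster judged the bare alkoxide an extremely strong base. The forecaster judged the ammonium quite acidic because it sat on a carbon bearing three electronegative substituents. Both contacts with the pyridone should be short and strong, so little reorganization would be needed. The forecaster concluded that these features should keep the barrier low. The forecaster expected a strongly downhill step, so H5 should remain closer to N5 than to O9 at the saddle. The forecaster pictured N5-H5 as clearly stretched beyond a normal ammonium bond. Then the forecaster guessed one figure for the barrier and one length each for N5-H5 and H5-O9.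

Structures and energies rest on a neural network potential, OrbMol v2. The measure is gas-phase electronic energy, from the starting minimum, unless noted; at the start of the path the molecules form a single complex.

The height of the crest comes next, and the calculation finds a barrier of 7.9 kcal/mol. The blind forecast of 3.0 kcal/mol for the barrier ended up 4.9 kcal/mol too low. The same step has a reaction energy that comes to 2.8 kcal/mol between the two end minima, where the products lie together as one complex. At this level the step is uphill between those minima, so the guess of a strongly downhill step did not hold. The path was followed from one initial conformer.

Now the atoms of the relay, with H7 as the simpler case. Around H7 the optimised structures have N7-H7 measuring 1.04 Å at the start of the path and an N7-H7 distance of 1.53 Å at the saddle. On the oxygen side of H7 stand an O2-H7 distance of 1.05 Å at the saddle and an O2-H7 distance of 1.00 Å at the product end of the path.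

For the degree of bonding, GFN2-xTB provided the bond orders, of Wiberg's kind. The two bonds at H7 appear as N7-H7 with a bond order of 0.20 in the transition state and O2-H7 with a bond order of 0.66. Two bonds between heavier atoms, one in each molecule, appear as C6-O2 with a bond order of 1.08 and O9-C10 with a bond order of 1.30. The two bonds at H5 appear as N5-H5 with a bond order of 0.54 and H5-O9 with a bond order of 0.34.

That leaves the lengths at H5. On the nitrogen side, the computed structures have an N5-H5 separation of 1.04 Å at the reactant end and an N5-H5 distance of 1.20 Å at the saddle point. The forecast of 1.20 Å for N5-H5 came out right to the printed digit. On the oxygen side, O9 has an H5-O9 length of 1.32 Å in the transition state and an H5-O9 distance of 1.00 Å at the product end of the path. Last comes the distance between H5 and O9: the blind forecast of 1.35 Å for H5-O9 at the saddle point lay 0.03 Å too long. The potential mimics ωB97M-V/def2-TZVPD. To match DFT on similar steps, the energy of the saddle point was lowered by three tenths of a kcal/mol.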